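The drawings settle a few things before any energy is needed. Both reactants, `[CH2:9]=[CH:5][C@H:2]([O:6][C:3](=[CH2:1])C)c1cccnc1` and `[CH2:9]=[CH:5][C@H:2]([O:6][C:3](=[CH2:1])C)c1ccco1`, carry the same enol ether end: C3 bears a methyl group, the methylene end C1 and O6. O6 is bonded to C2, and C2 also bears the vinyl group made of C5 and C9. In the step, C1-C9 forms and O6-C2 breaks, and at the transition state the reacting atoms form a ring of six atoms, a boat. The sole difference is the ring on C2: 3-pyridyl in one member, 2-furyl in the other. That ring therefore sits directly on an atom that loses a bond.

What should such a change do? The forecaster reasoned that the break at C2 would run ahead of the new bond at C9 and would leave partial positive charge on C2. It argued that a group releasing electron density into C2 would lower the barrier, while it thought a withdrawing group would raise it. The forecaster judged the 2-furyl ring able to push density toward C2 through its ring oxygen. It reasoned that the 3-pyridyl ring would pull density away, with nothing at that ring position to make up for it. The forecaster concluded that the 2-furyl member would have the lower barrier, and it guessed a size for the gap.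

The level is ωB97M-V/def2-TZVP//B3LYP-D3(BJ)/def2-SVP in the gas phase and the energies are given in electronic energy, unless something else is named; a barrier is counted from the reactant at its lowest located minimum. The blind forecast that the 2-furyl member would have the lower barrier holds: the barrier in electronic energy above the reactant at its lowest located minimum at ωB97M-V/def2-TZVP//B3LYP-D3(BJ)/def2-SVP in the gas phase for the 2-furyl member, 30.7 kcal/mol, is lower than that for the 3-pyridyl member, 33.3 kcal/mol. On the size of the gap, the blind forecast of 2.0 kcal/mol for the gap by which the 2-furyl member would lie below the other, both barriers taken in electronic energy above the reactant at its lowest located minimum at ωB97M-V/def2-TZVP//B3LYP-D3(BJ)/def2-SVP in the gas phase, came out 0.6 kcal/mol too small, which counts as a hit.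

How far apart do the two barriers stand? The barrier in electronic energy above the reactant at its lowest located minimum at ωB97M-V/def2-TZVP//B3LYP-D3(BJ)/def2-SVP in the gas phase of the 3-pyridyl member lies 2.6 kcal/mol above that of the 2-furyl member.

Now each transition state has to be examined. A word on method before any bond is judged: the bond orders are of Wiberg's kind, in the IAO basis, at B3LYP-D3(BJ)/def2-SVP. The group stands on C2. The bond to ask about next is O6-C2, and with it the overall progress of the two bonds. The two members are about the same in the O6-C2 distance and the mean share of their change in bond order that the two forming and breaking bonds have made, all at the transition state.

How long is the forming bond? C1-C9 at the transition state of the 3-pyridyl member, 2.59 Å, is shorter than that bond at the transition state of the 2-furyl member, 2.66 Å.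

Which bond is further along within each member? O6-C2 is further along than C1-C9 at the transition state of the 3-pyridyl member, and O6-C2 is further along than C1-C9 at the transition state of the 2-furyl member.

How evenly do the two bonds change? The synchronicity at the transition state of the 3-pyridyl member, 0.54, is larger than that at the transition state of the 2-furyl member, 0.47.

Where on the path does the saddle point stand? The transition state is early in both members.

And where does the step end? The reaction energy in electronic energy between the separate, relaxed molecules of the two sides at ωB97M-V/def2-TZVP//B3LYP-D3(BJ)/def2-SVP in the gas phase for the 3-pyridyl member, -21.9 kcal/mol, is higher than that for the 2-furyl member, -25.0 kcal/mol.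

Does the C1-C9 distance at the transition state go along with the barrier in this pair?

In this pair the lower barrier in electronic energy above the reactant at its lowest located minimum at ωB97M-V/def2-TZVP//B3LYP-D3(BJ)/def2-SVP in the gas phase goes with the longer C1-C9 distance at the transition state.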